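How do I read this step from its structures, and which bonds does it make?

Start with the drawing and the groups on it: `C[Si](C)(C)[CH:8]=[N+:9]=[N-:6].COC(=O)[C:2]#[C:5]C(F)(F)F>>COC(=O)[C:2]1=[C:5](C(F)(F)F)[C@H:8]([Si](C)(C)C)[N:9]=[N:6]1`. The step drawn here, read from left to right, is a 1,3-dipolar cycloaddition of a diazo compound to an alkyne.

On the left stands a diazo compound whose carbon, C8, carries a trimethylsilyl group and one hydrogen. C8 is double-bonded to N9, which bears a formal positive charge, and N9 is double-bonded to the end nitrogen, N6, which bears a formal negative charge. Beside it stands an alkyne with two different ends. C2 carries a methyl ester group, attached through its carbonyl carbon, and C5 carries a trifluoromethyl group; C5-C2 is the triple bond between them.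

On the right there is one molecule, built on a ring of five atoms: C2, C5, C8, N9 and N6. Two bonds form. C8-C5 joins the carbon with the silyl group to the carbon with the trifluoromethyl group, and N6-C2 joins the end nitrogen to the carbon with the ester group. C8-N9 drops to a single bond, and C5-C2 is drawn as a double bond on the product side. N9 and N6 carry no formal charge in the ring. C8 bears four different substituents, namely hydrogen, the trimethylsilyl group, C5 and N9, and it is drawn as a stereocentre with a defined configuration. The ester and trifluoromethyl groups stand on adjacent ring carbons, and the trimethylsilyl group stands on the ring carbon next to C5.

A reaction energy is the difference between the separate, relaxed molecules of the two sides; all energies are electronic energies in the gas phase; one set of geometries, optimised at B3LYP-D3(BJ)/def2-SVP, serves both levels. The reaction energy of this step is -64.8 kcal/mol at B3LYP-D3(BJ)/def2-SVP, -65.7 kcal/mol at ωB97M-V/def2-TZVP, a shift of -0.9 kcal/mol. Within the class, over 479 counted steps, the median shift is -2.4 kcal/mol and eight of ten fall between -4.2 kcal/mol and -0.6 kcal/mol; among those counted, this step lies inside that span. Given a further step of the class, take 2.4 kcal/mol off the value at B3LYP-D3(BJ)/def2-SVP, and the result estimates its reaction energy at ωB97M-V/def2-TZVP, allowing 1.8 kcal/mol, that span's farthest reach from its median; the margin is on the shift between the two levels alone, not on how accurate either level is. This step by the rule: -64.8 kcal/mol less 2.4 kcal/mol comes to -67.2 kcal/mol, against -65.7 kcal/mol at ωB97M-V/def2-TZVP; the difference, 1.5 kcal/mol, is inside the margin.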